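`C[C@@H:3]1[O:8][CH2:12][C@H:2](C)[O:14]1>>C[CH2:2][CH:12]=[O:8].C[CH:3]=[O:14]` is the first reaction. One bond forms in it, C2-H12, and three break: C12-H12, O8-C3 and C2-O14. `C[C@@H:13]1/[C:11](=N/O)[CH2:4][NH:7]1>>C[CH:13]=[C:11]=NO.[NH:7]=[CH2:4]` is the second reaction. Two bonds break in it, C4-C11 and C13-N7, and none forms.

In the first reaction the reactant is `C[C@@H:3]1[O:8][CH2:12][C@H:2](C)[O:14]1`, a dioxolane. It is a saturated ring of five atoms, read round as C3, O8, C12, C2 and O14, with O14 closing back onto C3. C3 stands between the two oxygen atoms and carries a methyl group and one hydrogen. C12 is a methylene carbon, and H12 is one of its two hydrogens. C2 carries the other methyl group and one hydrogen, and it links C12 to O14. The drawing marks C3 and C2 as stereocentres. With O8-C3 and C2-O14 broken, the ring is open and two fragments remain: one holds O8, C12 and C2, the other C3 and O14. O8 stays on C12, and C12-O8 rises to a double bond. H12 passes from C12 to the neighbouring carbon C2: C12-H12 breaks and C2-H12 forms in the same step. What stood as a ring methylene at C12 is now the carbonyl carbon of an aldehyde, and C2, which held an oxygen at the start, is now a methylene carbon with the former H12 on it. That fragment is propanal, `CCC=O`. In the other fragment O14 stays on C3, and C3-O14 rises to a double bond. C3 keeps its methyl group and its hydrogen. This fragment is acetaldehyde, `CC=O`. Four carbon-oxygen single bonds stood in the ring at the start; two carbonyl groups stand at the end, and both stereocentres are gone. At the saddle point the reacting atoms form a ring of six atoms.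

In the second reaction the reactant is `C[C@H:13]1[NH:7][CH2:4]/[C:11]1=N\O`, a ring of four atoms read round as C13, C11, C4 and N7. C13 carries a methyl group and one hydrogen, and it is bonded to N7 and C11. C11 bears no hydrogen; outside the ring it carries the oxime group, a double bond to a nitrogen that bears a hydroxyl group. C4 is a methylene carbon between C11 and N7, and N7 carries one hydrogen. The drawing marks C13 as a stereocentre. With C4-C11 and C13-N7 broken, the ring is open and two fragments remain: one holds C13 and C11, the other C4 and N7. C13-C11 rises to a double bond, and the oxime's carbon-nitrogen double bond stays in place. C11 then stands in the middle of two double bonds in a row, a cumulated chain with the hydroxyl group at its nitrogen end, `C[CH:13]=[C:11]=NO`. N7-C4 rises to a double bond, and the other fragment is methanimine, `C=N`. Every hydrogen stays on the atom that carried it at the start, and the stereocentre at C13 is gone. At the saddle point the reacting atoms form a ring of four atoms.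

Read side by side, the two drawings have a common outline. In each, one ring opens at two of its bonds, and one new double bond appears in each of the two fragments. Each reactant also counts seven heavy atoms. The outlines part in the atoms involved. The first reaction opens a ring of five atoms at two carbon-oxygen bonds, and both of its new double bonds join carbon to oxygen. The second reaction opens a ring of four atoms at one carbon-carbon bond and one carbon-nitrogen bond, and its new double bonds join carbon to carbon in one fragment and carbon to nitrogen in the other. The first reaction ends with two aldehydes, the second with a cumulated chain and an imine. The second reactant holds an oxime group and a ring nitrogen; the first holds neither. Counted off the drawings, the reactant of the first reaction has ten bonds to hydrogen and the reactant of the second eight. The changing bonds and the counts of fragments place the two reactions side by side: in the first reaction a hydrogen is among the atoms whose bonds form or break, in the second reaction none is; both start from one molecule and end as more than one; the two are paired because their electronic barriers lie within 5.0 kcal/mol, their heavy atoms within three, they share no molecule and are not of one class.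

Each barrier is counted from the minimum at the reactant end of the path; all stand at ωB97M-V/def2-TZVP on geometries from B3LYP-D3(BJ)/def2-SVP in the gas phase. Temperature 298.15 K; zero-point and thermal terms from a frequency calculation at B3LYP-D3(BJ)/def2-SVP.

The first reaction's barrier in kcal/mol: electronic energy 71.0; with zero-point energy 65.3; enthalpy 66.0; free energy (harmonic, 1 atm) 64.8; free energy (low modes after Grimme, 1 M) 64.7.

The barrier of the second reaction, kind by kind, in kcal/mol: 67.4 (electronic energy), 63.9 (with zero-point energy), 64.3 (enthalpy), 63.2 (free energy, harmonic, 1 atm), 63.2 (free energy, low modes after Grimme, 1 M).

From 1 atm to 1 M neither free-energy barrier moves: in each reaction one species becomes one saddle point. The low modes' treatment after Grimme moves the first reaction's barrier by -0.1 and the second's by 0.0 kcal/mol in the last step, apart from the standard state.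

In electronic energy the first reaction's barrier is the higher by 3.6 kcal/mol, in free energy (low modes after Grimme, 1 M) by 1.5 kcal/mol: the gap has shrunk by 2.1 kcal/mol. Zero-point energy changes the first reaction's barrier less the second's by -2.2, the step to enthalpy by +0.3, the step to free energy by -0.1 and the last step by -0.1 kcal/mol: -2.1 kcal/mol in all, from +3.6 kcal/mol in electronic energy to +1.5 kcal/mol in free energy (low modes after Grimme, 1 M); a plus raises the first reaction's barrier against the second's. No other step moves the gap as far as zero-point energy does; that step leads in 81 of every 100 pairs of this kind (a hydrogen at the changing bonds in one reaction alone; both from one molecule to more than one) drawn as this one is, computed alike, in which one step leads at all. With zero-point energy the first reaction's barrier changes by -5.7 and the second reaction's by -3.5 kcal/mol: the lower step, by 2.2 kcal/mol, is the first reaction's.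

C12-H12 sits on the methylene carbon of the dioxolane ring, the ring atom between O8 and C2. Above 2,500 cm-1 the first reaction has ten modes in the reactant and nine at the saddle point, the second eight and eight; in both the first count equals the number of bonds to hydrogen atoms; the first reaction has one such mode fewer at its saddle point and one bond to hydrogen that breaks, C12-H12; the second reaction has none fewer and none that breaks. The reactant of each reaction holds its bonds to hydrogen and everything else: the modes above 2,500 cm-1 move the first reaction's barrier by -4.2 and the second's by -0.2 kcal/mol: the first reaction's part is the lower by 4.0 kcal/mol; all other modes together move the first's by -1.5 and the second's by -3.3 kcal/mol. In the present pair the dioxolane ring is the reactant that passes a hydrogen from one carbon to its neighbour: the zero-point step is the lower where a hydrogen is among the atoms whose bonds form or break, as in 82 of 100 pairs of this kind; here every pair of the kind is counted, whichever step leads, and only the two zero-point steps are compared. The modes above 2,500 cm-1 are the stretches of the bonds to hydrogen; in the first reaction the hydrogen whose bond breaks has no such stretch at the saddle point, and that stretch's zero-point energy comes off the barrier; all other modes together take back 1.8 kcal/mol of the 4.0 kcal/mol that the modes above 2,500 cm-1 put between the two zero-point steps.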